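`C[Si](C)(C)[N:7]=[N+:1]=[N-:6].c1cc([C:8]#[CH:3])ccn1>>C[Si](C)(C)[n:7]1[n:1][n:6][cH:3][c:8]1-c1ccncc1`

`C[Si](C)(C)[N:7]=[N+:1]=[N-:6].Fc1ccccc1[C:8]#[CH:3]>>C[Si](C)(C)[n:7]1[n:1][n:6][cH:3][c:8]1-c1ccccc1F`

Taken from left to right as drawn, each of the two reactions is a 1,3-dipolar cycloaddition of an azide to an alkyne.

The single change between the two structures is one aryl group: a 4-pyridyl ring in the 4-pyridyl member, a 2-fluorophenyl ring in the 2-fluorophenyl member. On the left-hand side of each reaction stand two molecules. One is trimethylsilyl azide, a chain of three nitrogen atoms, N7, N1 and N6, with silicon on N7, a formal positive charge on N1 and a formal negative charge on N6. The other is a terminal alkyne with the triple bond C8-C3, where C3 bears hydrogen and C8 bears the aryl group. On the right-hand side of each reaction stands one molecule, a triazole with a five-membered ring of N7, N1, N6, C3 and C8, in that order. Two bonds are new there, N7-C8 and N6-C3, and they close the ring. No bond between labelled atoms breaks. The drawn triple bond between C8 and C3 and the drawn double bonds between N7 and N1 and between N1 and N6 are gone, and these atom pairs are joined by ring bonds of the triazole; the formal charges on N1 and N6 are gone as well. The aryl group sits directly on C8, an atom whose bonds change, on both sides: at an alkyne carbon on the left, at a ring carbon next to N7 and C3 on the right. In the 2-fluorophenyl member the fluorine stands on the aryl carbon next to the one bonded to C8; in the 4-pyridyl member the ring nitrogen stands para to that carbon.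

Either member's reaction energy is a difference between the separate, relaxed molecules of the two sides: right-hand side less left-hand side; structures are not part of the comparison: reactants and products are those optimised at B3LYP-D3(BJ)/def2-SVP for both levels; gas phase and electronic energy are common to the four reaction energies; two reaction energies within 1.0 kcal/mol of each other are too close to call; otherwise the more negative one is named as the lower. The 4-pyridyl member has a reaction energy of -65.9 kcal/mol at B3LYP-D3(BJ)/def2-SVP, the 2-fluorophenyl member one of -67.7 kcal/mol: the 2-fluorophenyl member is lower in reaction energy by 1.8 kcal/mol. At B3LYP-D3(BJ)/def2-TZVP the 4-pyridyl member shows a reaction energy of -57.8 kcal/mol, the 2-fluorophenyl member one of -58.4 kcal/mol; with a difference of 0.6 kcal/mol no lower member is named. The 2-fluorophenyl member's reaction energy less the 4-pyridyl member's equals the energy of an exchange on paper, in which the 2-fluorophenyl member's reaction runs forwards and the 4-pyridyl member's backwards. From B3LYP-D3(BJ)/def2-SVP to B3LYP-D3(BJ)/def2-TZVP, +8.1 kcal/mol is the shift of the 4-pyridyl member's reaction energy and +9.3 kcal/mol that of the 2-fluorophenyl member's; with its sign, the difference is -1.8 kcal/mol before and -0.6 kcal/mol after the change, 1.2 kcal/mol apart. The count for this class covers 697 pairs built from 504 reactions: a reaction energy shifts by 8.3 kcal/mol in the median, a difference by 0.5 kcal/mol (sizes only); eight in ten differences change by 0.9 kcal/mol at most; ranking is possible at B3LYP-D3(BJ)/def2-SVP for 438 pairs: at B3LYP-D3(BJ)/def2-TZVP the ranking comes out the same in 390, opposite in none, too close to call in 48; this pair is one of the pairs counted for the class. If a further pair from the class is to be judged, the difference at B3LYP-D3(BJ)/def2-SVP serves as the estimate at B3LYP-D3(BJ)/def2-TZVP, to within 0.9 kcal/mol eight times out of ten; of the 438 ranked pairs the ranking survives in 390; single reaction energies are shifted at least twice as much, 8.3 kcal/mol against 0.5 kcal/mol in the median; the counts compare one setting with the other and give no verdict on either level. Carried over unchanged, this pair's difference would be off by 1.2 kcal/mol, outside the 0.9 kcal/mol allowed; the 2-fluorophenyl member lies lower at B3LYP-D3(BJ)/def2-SVP, while at B3LYP-D3(BJ)/def2-TZVP no lower member can be named.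

How often such an estimate holds was counted on some computed cases of the class; for further cases it may hold less often.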